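The propyl member: `CCC[C:1]1=[C:3](C)[CH2:7][S:4](=O)(=O)[CH2:2]1>>CCC[C:1]([C:3](C)=[CH2:7])=[CH2:2].O=[S:4]=O`

The methoxy member: `CO[C:1]1=[C:3](C)[CH2:7][S:4](=O)(=O)[CH2:2]1>>CO[C:1]([C:3](C)=[CH2:7])=[CH2:2].O=[S:4]=O`

Taken from left to right as drawn, the one reaction is a cheletropic loss of sulfur dioxide from a 3-sulfolene to a diene and so is the other.

The group on C1 is the one change between the two structures: a propyl group in the propyl member, joined through carbon, and a methoxy group in the methoxy member, joined through oxygen. The left-hand side of each reaction is one molecule, a five-membered ring of four carbon atoms and one sulfur atom, and the sulfur atom carries two oxygen atoms. The right-hand side is two molecules: sulfur dioxide and an open-chain diene that holds the four former ring carbons. In both reactions two bonds break, C7-S4 and C2-S4. No bond on the right-hand side joins two atoms that are unbonded on the left-hand side. C7-C3 rises to a double bond, C1-C2 rises to a double bond, and C3-C1 drops to a single bond. The changed group therefore sits on an atom whose bonds change, on both sides. On the left-hand side, C1 is a ring atom next to C2 and two bonds from S4. On the right-hand side, it is an inner carbon of the diene.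

Both reaction energies are defined alike: the difference between the separate, relaxed molecules of the two sides, with the left-hand side subtracted; the four numbers rest on the structures optimised at B3LYP-D3(BJ)/def2-SVP; the four reaction energies are electronic energies, computed for the gas phase; lower means more negative or less positive, and a lower member is named only where the two differ by more than 1.0 kcal/mol.

For the reaction energy at B3LYP-D3(BJ)/def2-SVP the calculation returns 11.6 kcal/mol for the propyl member and 5.0 kcal/mol for the methoxy member, so that the methoxy member lies 6.6 kcal/mol lower.

The propyl member has a reaction energy of 19.9 kcal/mol at ωB97M-V/def2-TZVP, the methoxy member one of 14.5 kcal/mol: a difference of 5.4 kcal/mol, and the methoxy member lies lower.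

On paper, the methoxy member's reaction forwards and the propyl member's backwards add up to an exchange, whose energy is the methoxy member's reaction energy less the propyl member's.

From B3LYP-D3(BJ)/def2-SVP to ωB97M-V/def2-TZVP, +8.3 kcal/mol is the shift of the propyl member's reaction energy and +9.5 kcal/mol that of the methoxy member's; with its sign, the difference is -6.6 kcal/mol before and -5.4 kcal/mol after the change, 1.2 kcal/mol apart.

For 397 pairs from 293 reactions of the class, a reaction energy shifts by 9.1 kcal/mol in the median, a difference by 0.7 kcal/mol (sizes only); eight in ten differences change by 1.5 kcal/mol at most; for the 300 pairs that can be ranked at B3LYP-D3(BJ)/def2-SVP, the ranking at ωB97M-V/def2-TZVP is the same in 269, reversed in none and too close to call in 31; that count includes this pair.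

On a further pair from this class, the difference at B3LYP-D3(BJ)/def2-SVP serves as the estimate at ωB97M-V/def2-TZVP, to within 1.5 kcal/mol eight times out of ten; the ranking is kept in 269 of 300 ranked pairs; one reaction energy alone shifts by 9.1 kcal/mol in the median, at least double the 0.7 kcal/mol of a difference; the 1.5 kcal/mol reflects how the differences scatter, not how accurate either level is.

This pair's own difference changes by 1.2 kcal/mol between the two settings, within the rule's 1.5 kcal/mol; the ranking is the same both times: the methoxy member lies lower at B3LYP-D3(BJ)/def2-SVP and at ωB97M-V/def2-TZVP.

How often such an estimate holds was counted on some computed cases of the class; for further cases it may hold less often.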